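`C[N@@+:3](CC#N)([CH2:9][C:2]#[CH:1])[O-:6]`

You have two bonds to find, C1-O6 to make and C9-N3 to break, in this reaction: `C[N@@+:3](CC#N)([CH2:9][C:2]#[CH:1])[O-:6]>>C[N:3](CC#N)[O:6][CH:1]=[C:2]=[CH2:9]`. As drawn, from left to right, this step is a [2,3] shift of propargylamine N-oxides to O-allenyl hydroxylamines. What do you have on the left? An amine oxide: N3 carries a formal plus charge and four substituents, namely a methyl group, a cyanomethyl group, O6 with a formal minus charge, and the propargyl chain. Walk out along that chain: C9 is a methylene carbon, C2 is joined to it, and C1 is the alkyne end, holding one hydrogen. And on the right? N3 is neutral, with three substituents: the methyl group, the cyanomethyl group and O6. O6 links N3 to C1, and C1, C2 and C9 form an allene, with one hydrogen on C1 and two on C9. C2-C9 rises to a double bond. C1-C2, triple on the left, is double on the right. The energies are electronic, in the gas phase; one set of geometries, optimised at B3LYP-D3(BJ)/def2-SVP, serves both levels; each reaction energy is taken between the reactant and the product, each at its lowest located minimum. From B3LYP/def2-SVP to B3LYP-D3(BJ)/def2-SVP this step's reaction energy goes from -26.3 kcal/mol to -23.4 kcal/mol: a shift of +2.9 kcal/mol. Within the class, over 36 counted steps, shifts run from +0.5 kcal/mol to +3.1 kcal/mol in eight cases of ten, with a median of +2.6 kcal/mol; this step, one of those counted, lies inside that span. For a further step in this class, its reaction energy at B3LYP/def2-SVP plus 2.6 kcal/mol stands for the one at B3LYP-D3(BJ)/def2-SVP, usually to within 2.1 kcal/mol (how far that span reaches from its median); the margin tells how well the one level can stand in for the other in this class, not how accurate either is; in this class the margin exceeds half of the median shift (2.1 kcal/mol against 2.6 kcal/mol): eight of ten counted steps shift the same way, by anything from +0.5 kcal/mol to +3.1 kcal/mol, so the rule gives the direction rather than the size. For this step the rule yields -26.3 kcal/mol plus 2.6 kcal/mol, that is -23.7 kcal/mol, where B3LYP-D3(BJ)/def2-SVP gives -23.4 kcal/mol; the difference, 0.3 kcal/mol, is inside the margin; the rule aside, 2.9 kcal/mol separates the value at B3LYP/def2-SVP from the value at B3LYP-D3(BJ)/def2-SVP.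

How often such an estimate holds was counted on some computed cases of the class; for further cases it may hold less often.

On the same geometries the more reliable ωB97M-V/def2-TZVP gives this step a reaction energy of -18.2 kcal/mol.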